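Which groups sit on the reacting atoms? The drawing tells: `N1S(c2cc(ccc2NC=1C1=C(c2ccccc2[C@]([N:9](Cc2ccco2)CCC[CH2:7][Br:8])(CCC(C)(C)C)C1=O)O)NS(=O)(=O)C)(=O)=O>>C(c1ccco1)[N+:9]1([C@@]2(c3ccccc3C(O)=C(C2=O)C2=NS(c3cc(NS(=O)(=O)C)ccc3N2)(=O)=O)CCC(C)(C)C)CCC[CH2:7]1.[Br-:8]`.

On the left, N9 carries three carbon groups: a chain of four methylenes, a furylmethyl group, and a ring carbon that bears no hydrogen. That ring carbon has a carbonyl carbon, a benzene ring and a chain ending in a tert-butyl group as its other neighbours. C7 is the terminal methylene of the four-membered chain, with Br8 on it; three other methylenes link C7 to N9.

Which bonds change? On the right, N9 is bonded to C7 and carries a positive charge, and Br8 stands alone as bromide. N9-C7 forms and C7-Br8 breaks. The new ring in the product has five members. The change drawn is a displacement of bromide by an amine of the same chain, which closes a ring.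

What do the two bonds measure at the saddle point? In the reactant, the calculation returns a C7-Br8 length of 1.95 Å at the path's reactant end. The computed saddle point shows N9-C7 at 2.02 Å and C7-Br8 at 2.57 Å at the transition state. The new ring bond in the product appears as N9-C7 at 1.53 Å at the path's product end.

Lengths of two different bonds need a common measure. GFN2-xTB supplied the bond orders, of Wiberg's kind. How far has each bond changed at the transition state? The computation shows an N9-C7 bond order of 0.36 in the transition state and a C7-Br8 bond order of 0.49.

How high does the barrier lie? Numbers mean gas-phase free energy (low modes after Grimme, at 298 K and 1 atm), counted from the minimum at the start of the path, save where noted. Behind geometries and energies stands OrbMol v2, a neural network potential. For this step, the computed result is a barrier that comes to 33.0 kcal/mol. One starting conformer stands behind the barrier.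

And how does the product side compare with the reactant side, with the ring made and bromide separate? The step comes out with a reaction energy that comes to 12.7 kcal/mol between the minima at either end, the products lying together as an ion pair. The potential approximates ωB97M-V/def2-TZVPD. The uphill reaction energy belongs to the gas phase. A polar solvent stabilises the ammonium and bromide ions, and there such a ring closure runs downhill.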